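Let us put the step on the board: `Br[C:4]([CH:2]=[CH2:7])=[CH2:5].Clc1ccc(C[CH:3]=[O:6])cc1>>Clc1ccc(C[C@H:3]2[CH2:7][CH:2]=[C:4](Br)[CH2:5][O:6]2)cc1`.

Two bonds have to be made, C7-C3 and C5-O6. No atom pair loses its bond altogether, yet the drawing changes along the chain. C3-O6 drops to a single bond. C7-C2 drops to a single bond. C4-C5 drops to a single bond. C2-C4 rises to a double bond. C4 carries the bromine throughout, and C3, the aldehyde carbon, carries a methylene linked to the chlorinated benzene ring. C7 joins C3 and C5 joins O6, so a six-membered ring closes, with O6 in it and the new double bond inside it.

The step drawn here, read from left to right, is a hetero-Diels-Alder reaction of a diene with a heterodienophile.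

The saddle point between the two sides is exo, and its reacting atoms form a ring of six atoms. That saddle point and the minima on both sides were optimised at B3LYP-D3(BJ)/def2-SVP, and every other level we look at today is a single point on those geometries. So we have some plain questions for the board. How high is the barrier at the geometry's own level? What does each of the other levels give? How far apart do the numbers stand, and in which direction?

For what comes next, energies are given in electronic energy at B3LYP-D3(BJ)/def2-SVP in the gas phase and a barrier is counted from the separated molecules, unless something else is named. We start from the geometry's own level, which has a 19.4 kcal/mol barrier above the separated molecules, in electronic energy at B3LYP-D3(BJ)/def2-SVP in the gas phase. We then take the others in the order their names suggest, one functional after another, one basis set after another. The list opens with a 28.6 kcal/mol barrier above the separated molecules, in electronic energy at B3LYP/def2-SVP//B3LYP-D3(BJ)/def2-SVP in the gas phase. Next on the board goes a 23.2 kcal/mol barrier above the separated molecules, in electronic energy at B3LYP-D3(BJ)/def2-TZVP//B3LYP-D3(BJ)/def2-SVP in the gas phase. Then we write down a 17.6 kcal/mol barrier above the separated molecules, in electronic energy at PBE0-D3(BJ)/def2-SVP//B3LYP-D3(BJ)/def2-SVP in the gas phase. The row ends with a 20.3 kcal/mol barrier above the separated molecules, in electronic energy at PBE0-D3(BJ)/def2-TZVP//B3LYP-D3(BJ)/def2-SVP in the gas phase.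

Now the reaction energies, in the same order. The geometry's own level has a reaction energy that comes to -29.8 kcal/mol between the separate, relaxed molecules of the two sides, in electronic energy at B3LYP-D3(BJ)/def2-SVP in the gas phase. Beneath it we put a reaction energy that comes to -23.0 kcal/mol between the separate, relaxed molecules of the two sides, in electronic energy at B3LYP/def2-SVP//B3LYP-D3(BJ)/def2-SVP in the gas phase. The next line carries a reaction energy that comes to -22.7 kcal/mol between the separate, relaxed molecules of the two sides, in electronic energy at B3LYP-D3(BJ)/def2-TZVP//B3LYP-D3(BJ)/def2-SVP in the gas phase. Then comes a reaction energy that comes to -38.3 kcal/mol between the separate, relaxed molecules of the two sides, in electronic energy at PBE0-D3(BJ)/def2-SVP//B3LYP-D3(BJ)/def2-SVP in the gas phase. The column closes with a reaction energy that comes to -33.0 kcal/mol between the separate, relaxed molecules of the two sides, in electronic energy at PBE0-D3(BJ)/def2-TZVP//B3LYP-D3(BJ)/def2-SVP in the gas phase.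

Back to the barriers, and to the question of direction, taking each level in turn against the geometry's own. With B3LYP-D3(BJ)/def2-SVP as the reference, B3LYP/def2-SVP//B3LYP-D3(BJ)/def2-SVP gives a barrier, counted from the separated molecules, that is 9.2 kcal/mol higher, in electronic energy in the gas phase. On the next line, with B3LYP-D3(BJ)/def2-SVP as the reference, B3LYP-D3(BJ)/def2-TZVP//B3LYP-D3(BJ)/def2-SVP gives a barrier, counted from the separated molecules, that is 3.8 kcal/mol higher, in electronic energy in the gas phase. We turn to the other functional, where with B3LYP-D3(BJ)/def2-SVP as the reference, PBE0-D3(BJ)/def2-SVP//B3LYP-D3(BJ)/def2-SVP gives a barrier, counted from the separated molecules, that is 1.8 kcal/mol lower, in electronic energy in the gas phase. And on the final line, with B3LYP-D3(BJ)/def2-SVP as the reference, PBE0-D3(BJ)/def2-TZVP//B3LYP-D3(BJ)/def2-SVP moves the barrier, counted from the separated molecules, by no more than 0.9 kcal/mol, in electronic energy in the gas phase: the two values count as about the same.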